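For the step `C=[C:6]1[O:8][C:9](=O)[C@@:3]1(C)C(F)(F)F>>C=[C:6]=[O:8].C[C:3](C(F)(F)F)=[C:9]=O`, what happens at the labelled atoms, how high is the barrier in two kinds of calculation, and what allowance does a next step of the same class need?

In the reactant `C=[C:6]1[O:8][C:9](=O)[C@@:3]1(C)C(F)(F)F`, C3 carries a methyl group and a trifluoromethyl group, C6 carries a methylene group through a double bond, and C9 carries a carbonyl oxygen. The step drawn here, read from left to right, is a [2+2] cycloreversion of a 4-alkylidene beta-lactone to two ketenes.

The drawn ring has four members: C3 is bonded to C6 and to C9, and O8 is bonded to C6 and to C9. C3 has four carbon neighbours and no hydrogen, and it is a stereocentre as drawn. C6 also bears no hydrogen; its two hydrogens sit on the methylene carbon. O8 is the ring oxygen of the lactone, and it links the carbonyl carbon C9 to C6.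

Two ring bonds break, and they stand opposite each other in the ring: C3-C6 and C9-O8. The remaining two ring bonds link the same atoms as before, and each rises to a double bond: C3-C9 and O8-C6. The ring is gone, and two separate molecules result. One is `C=[C:6]=[O:8]`, in which C6 now bears double bonds to its methylene carbon and to O8. The other is `C[C:3](C(F)(F)F)=[C:9]=O`, in which C9 now bears double bonds to C3 and to its oxygen, and C3, still carrying its methyl and trifluoromethyl groups, is a stereocentre no longer.

Electronic energies in the gas phase, barriers from the reactant at its lowest located minimum; both levels on geometries from B3LYP-D3(BJ)/def2-SVP. This step's barrier reads 54.3 kcal/mol at B3LYP/def2-SVP and 53.2 kcal/mol at B3LYP-D3(BJ)/def2-SVP, a move by -1.1 kcal/mol. Of its class 42 steps are computed alike: for them that move has a median of -1.3 kcal/mol, and eight of ten lie between -1.9 kcal/mol and -1.0 kcal/mol: this step lies inside that span. For a next step of this class computed alike: add the class's median to the barrier at B3LYP/def2-SVP and allow for 0.6 kcal/mol: in eight of ten or more of these steps the sum lay that near the barrier at B3LYP-D3(BJ)/def2-SVP. On this step itself 54.3 kcal/mol with the median added gives 53.0 kcal/mol, 0.2 kcal/mol from the 53.2 kcal/mol at B3LYP-D3(BJ)/def2-SVP: within that allowance; without the median added the miss is 1.1 kcal/mol; this step is itself among the 42 steps counted.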